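What can be read off the drawing before any number is asked for? The reactant `C=[C:1]([C:7](=C)N)/[CH:5]=[CH:3]\[OH:2]` is an open chain. C1 bears a methylene group, C7 and C5. C7 bears a methylene group of its own and an amino group. C5 is joined to C3 by a double bond, and C3 carries the hydroxyl group made of O2 and H2. On the product side stand two molecules, `C=[CH:7]N` and `C=[C:1]=[CH:5][CH:3]=[O:2]`.

Which bonds must change? C7-H2 forms. O2-H2 breaks, and C7-C1 breaks. C3-O2 rises to a double bond, C3-C5 drops to a single bond, and C1-C5 rises to a double bond. The reacting atoms H2, O2, C3, C5, C1 and C7 form a ring of six atoms at the transition state.

What would one say without a computer? The forecaster reasoned that handing H2 to an unsaturated carbon should be awkward, because the hydrogen would have to attack the breaking sigma bond and not a pi cloud. It thought that the amino group would mainly enrich the neighbouring methylene carbon and should give C7 only slight help. The forecaster judged that fragmentations cleaving a bond to a vinylic carbon should be costly. It expected C7-C1 to be strongly stretched at the saddle point, with H2 largely transferred to C7. The forecaster concluded that the cleavage of C7-C1 would be further along than the making of C7-H2.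

The saddle point and the energies are the RGD1 data set's: electronic energies at B3LYP-D3/TZVP in the gas phase, each side as the set optimised it, each molecule on its own. The set assigned the saddle point to this reaction with a trained classifier and reports no path followed from it at a DFT level. Bond orders (Wiberg, IAO basis) and IAO charges are ours, at B3LYP-D3(BJ)/def2-SVP on the set's geometries.

How long are the three bonds in the ring? The optimised saddle point has C7-H2 at 1.16 Å and O2-H2 at 1.69 Å and C7-C1 at 1.81 Å at the transition state. On the new bond to hydrogen: the forecast of 1.25 Å for C7-H2 was 0.09 Å too long, which counts as a hit. For the carbon-carbon bond, the forecast of 2.10 Å for C7-C1 was 0.29 Å too long.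

A length alone does not say how far a bond has changed, and here the bond orders are what has to be known. The calculation finds C7-H2 with a bond order of 0.69 and C7-C1 with a bond order of 0.58. The forecast that C7-C1 would be further along than C7-H2 at the transition state does not hold: at the transition state, C7-C1 is less advanced than C7-H2; by the shares of their change, 73% for C7-H2 and 41% for C7-C1. What of the bond that H2 gives up? O2-H2 has made 81% of its change in bond order. Across all three, on average the three forming and breaking bonds stand at 65% of their change in bond order, and the transition state is late.

How high does this saddle point stand? The computed answer is a 57.8 kcal/mol barrier above the reactant. The blind forecast of 62.0 kcal/mol for the barrier was 4.2 kcal/mol too high. How do the two sides compare? The step has a reaction energy that comes to 20.2 kcal/mol. The way back has a reverse barrier above the separate products that comes to 37.6 kcal/mol.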